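`CC(C)(C)[C:6](/[CH:9]=[CH:5]\[CH:1]=[CH2:3])=[O:4]`

A tert-butyl group sits on C6, the carbonyl carbon, in `CC(C)(C)[C:6](/[CH:9]=[CH:5]\[CH:1]=[CH2:3])=[O:4]>>CC(C)(C)[C:6]1=[CH:9][CH:5]=[CH:1][CH2:3][O:4]1`. It is the one group on the reacting atoms that is anything other than hydrogen, and its central carbon bears three methyl groups and no hydrogen. O4 is bound to C6 alone. C9, C5 and C1 each bear one hydrogen, and C3 is a methylene end with two hydrogens.

As drawn, from left to right, this step is a 6 pi electrocyclic ring closure.

What does the reactant `[CH2:3]=[CH:1]/[CH:5]=[CH:9]\[C:6](=[O:4])C(C)(C)C` hold along its chain? It is a neutral open-chain ketone, and its six reacting atoms run in the order C3, C1, C5, C9, C6, O4. Three double bonds, C3-C1, C5-C9 and C6-O4, alternate with two single bonds, C1-C5 and C9-C6. The double bond between C5 and C9 is drawn cis, with C1 and C6 on the same side of it.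

Which bonds change? One bond forms: C3-O4 joins the two ends of the chain, the methylene carbon to the carbonyl oxygen. None breaks. C3-C1 drops to a single bond, C5-C9 drops to a single bond and C6-O4 drops to a single bond. C1-C5 rises to a double bond and C9-C6 rises to a double bond.

What is new in the product? `CC(C)(C)[C:6]1=[CH:9][CH:5]=[CH:1][CH2:3][O:4]1` holds a six-membered ring of five carbons and one oxygen, and no atom in it carries a formal charge. C3 keeps its two hydrogens and now bears the ring oxygen. O4 is an ether oxygen between C3 and C6, and C6 keeps the tert-butyl group.

Barriers from the reactant at its lowest located minimum, in electronic energy, in the gas phase, on geometries optimised at B3LYP-D3(BJ)/def2-SVP.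

This step's barrier is 21.8 kcal/mol at B3LYP-D3(BJ)/def2-SVP and 22.8 kcal/mol at ωB97M-V/def2-TZVP: it moves by +1.0 kcal/mol. Among the 171 steps of its class computed alike the median move is +1.8 kcal/mol; between +1.0 kcal/mol and +3.1 kcal/mol lie eight of ten: this step lies at the lower edge of that span. Add the class's median to a barrier at B3LYP-D3(BJ)/def2-SVP: in eight of ten or more of these steps the sum lay within 1.3 kcal/mol of the barrier at ωB97M-V/def2-TZVP; on a next step of the class allow for as much. For this step too the sum came within the allowance: 23.6 kcal/mol, 0.8 kcal/mol from its barrier at ωB97M-V/def2-TZVP.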